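In `C[C:7]1=[C:8](Br)[C@H:1]2[C:5](=O)[O:4][C@@H:2]1[CH:9]=[CH:6]2` the carbonyl carbon C5 is bonded to the bridgehead carbon C1 and to O4, and O4 is bonded to the other bridgehead carbon, C2. These two atoms form a bridge across the carbon ring. Next to C1 stands C8, which carries the bromine. Next to C2 stands C7, which carries the methyl group. C7 and C8 share a double bond, and C9 and C6 share another.

The step as drawn is `C[C:7]1=[C:8](Br)[C@H:1]2[C:5](=O)[O:4][C@@H:2]1[CH:9]=[CH:6]2>>O=[C:5]=[O:4].C[c:7]1[cH:2][cH:9][cH:6][cH:1][c:8]1Br`. The step drawn here, read from left to right, is a retro-Diels-Alder loss of carbon dioxide from the bicyclic adduct of a 2-pyrone and an alkyne. C1-C5 and C2-O4 are the two bonds that break. C5 leaves with O4 and the carbonyl oxygen as carbon dioxide, and the ring atoms stay behind with the methyl group and the bromine.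

The forecaster reasoned that the pi system would simply reorganize, and it pictured a single transition state on a path running in one stage. The forecaster reasoned that the large driving force should pull the transition state toward the reactant side. It reasoned that two sigma bonds would have to stretch before the ring gained its stabilization, and it judged the transition state central. The forecaster expected the developing ring to bring the barrier below that of an ordinary pericyclic fragmentation.

The two breaking bonds were expected to differ. The forecaster reasoned that O4 could carry negative charge while C2 would develop positive charge. The forecaster argued that the methyl group on C7 should stabilize positive charge at C2, and that the bromine on C8 would disfavor such charge at C1. The forecaster concluded that C2-O4 would lengthen first, with C1-C5 following in the same stage.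

Barriers are counted from the minimum at the reactant end of the path; unless something else is named they are given in electronic energy, in the gas phase, at B3LYP-D3(BJ)/def2-SVP. Throughout, by bond order is meant the Wiberg bond order in the IAO basis, by charge the IAO charge.

Where on the path does the transition state lie? The transition state lies at 35% of the stretch of the path in which the bonds change. The bonds to look at there are C1-C5 and C2-O4: at 35% of the stretch of the path in which the bonds change the electronic energy at B3LYP-D3(BJ)/def2-SVP in the gas phase is 15.3 kcal/mol above the minimum at the reactant end of the path, with C1-C5 at 1.75 Å (bond order 0.65), C2-O4 at 1.93 Å (0.44). At the transition state, C1-C5 is less advanced than C2-O4. The blind forecast that the transition state would be central does not hold: judged by how far the bond changes have come at the transition state, 39% on average (under 40% early, over 60% late), the transition state is early; the per cent of the stretch says where it lies on the way, which is another measure.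

Do C2-O4 and C1-C5 change together or one after the other? C2-O4 is half changed at 35% of the stretch of the path in which the bonds change, and C1-C5 is half changed at 51% of that stretch. As to the sequence, the blind forecast that C2-O4 would change before C1-C5 along the path holds: along the path C2-O4 changes before C1-C5. The forecast that the path would run in one stage holds: the path runs in one stage.

How high is the barrier? The calculation gives a 20.2 kcal/mol barrier in electronic energy above the minimum at the reactant end of the path at ωB97M-V/def2-TZVP//B3LYP-D3(BJ)/def2-SVP in the gas phase. Beside it stands a 15.3 kcal/mol barrier in electronic energy above the minimum at the reactant end of the path at B3LYP-D3(BJ)/def2-SVP in the gas phase. The blind forecast of 28.0 kcal/mol for the barrier in electronic energy above the minimum at the reactant end of the path at B3LYP-D3(BJ)/def2-SVP in the gas phase came out 12.7 kcal/mol too high.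

Toward the close of the stretch, the bonds to read are again C1-C5 and C2-O4: at 99% of the stretch of the path in which the bonds change the electronic energy at B3LYP-D3(BJ)/def2-SVP in the gas phase is 24.9 kcal/mol below the minimum at the reactant end of the path, with C1-C5 at 2.38 Å (bond order 0.08), C2-O4 at 2.39 Å (0.02). At 99% of that stretch the path is not yet at its end: the energy there lies 27.4 kcal/mol above the minimum at the product end of the path. The step comes with a reaction energy of -52.3 kcal/mol in electronic energy between the minima at the two ends of the path at B3LYP-D3(BJ)/def2-SVP in the gas phase.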